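In `C[C@@:5](OC(F)(F)F)([CH2:3][CH:1]=[CH2:2])[CH:9]=[CH2:7]>>C/[C:5](OC(F)(F)F)=[CH:9]/[CH2:7][CH2:2][CH:1]=[CH2:3]`, the bond C2-C7 has to be made and the bond C3-C5 has to be broken. The step drawn here, read from left to right, is a Cope rearrangement. The reactant is an open-chain diene whose two carbon-carbon double bonds, C2-C1 and C9-C7, are linked through C3 and C5, giving the unbranched six-carbon chain C2, C1, C3, C5, C9, C7. C2 and C7 are its terminal methylene carbons. C1 and C9 each bear one hydrogen, and C3 is a methylene group between C1 and C5. The substituents of the chain all stand on C5, which carries a methyl group and a trifluoromethoxy group attached through oxygen. With C3 and C9 as its other two partners, C5 is a stereocentre as drawn. The two ends of the chain, C2 and C7, are joined by the new single bond, and the bond between C3 and C5 at the middle of the chain is lost. In the same step C2-C1 and C9-C7 each drop to a single bond, while C1-C3 and C5-C9 each rise to a double bond. At the saddle point the six reacting atoms form a chair-shaped ring. In the product the new bond links two methylene groups, C2 and C7. C3 is the terminal methylene carbon of a vinyl group on C2. C5 is an alkene carbon bearing the methyl and trifluoromethoxy groups, with no stereocentre left there, and C9 bears one hydrogen and C7, drawn trans to the methyl group across C5-C9. Geometries from B3LYP-D3(BJ)/def2-SVP; on them electronic energies in the gas phase, barriers from the reactant at its lowest located minimum. +6.2 kcal/mol: by so much this step's barrier moves from B3LYP-D3(BJ)/def2-SVP, 32.0 kcal/mol, to ωB97M-V/def2-TZVP, 38.2 kcal/mol. That move has a median of +7.2 kcal/mol in its class (506 steps computed alike) and runs from +5.5 kcal/mol to +9.3 kcal/mol in eight of ten: this step lies inside that span. Add the class's median to a barrier at B3LYP-D3(BJ)/def2-SVP: in eight of ten or more of these steps the sum lay within 2.1 kcal/mol of the barrier at ωB97M-V/def2-TZVP; on a next step of the class allow for as much. On this step itself 32.0 kcal/mol with the median added gives 39.2 kcal/mol, 1.0 kcal/mol from the 38.2 kcal/mol at ωB97M-V/def2-TZVP: within that allowance.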